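`N#C[CH:5]=[CH2:7].FC(F)(F)[C:8](=[O:1])[O:9][OH:4]`

Three bonds have to be made here, C7-O4, C5-O4 and H4-O1, and two have to be given up, O4-H4 and O4-O9. The alkene is `N#C[CH:5]=[CH2:7]`, with a cyano group on C5. The peracid is `FC(F)(F)[C:8](=[O:1])[O:9][OH:4]`, where O4 is the outer oxygen of the peroxide and carries H4.

What comes out of this? O4 ends up joined to both C5 and C7, so a three-membered ring closes in `N#C[C@H:5]1[CH2:7][O:4]1`. H4 passes to O1, the carbonyl oxygen of the peracid, and `FC(F)(F)[C:8]([OH:1])=[O:9]` is left.

How high is the saddle point between the two sides? A convention is needed to begin with: unless something else is named, an energy here is an electronic energy at ωB97M-V/def2-TZVP on geometries from B3LYP-D3(BJ)/def2-SVP in the gas phase, and a barrier is counted from the separated molecules. On that footing the calculation finds a barrier in electronic energy above the separated molecules at ωB97M-V/def2-TZVP//B3LYP-D3(BJ)/def2-SVP in the gas phase that comes to 26.9 kcal/mol.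

What does the zero-point energy do to this figure? With it included the step has a barrier in electronic energy with zero-point energy above the separated molecules at ωB97M-V/def2-TZVP//B3LYP-D3(BJ)/def2-SVP in the gas phase that comes to 26.9 kcal/mol.

And the enthalpy? Computed in the same way, it is a barrier in enthalpy above the separated molecules at ωB97M-V/def2-TZVP//B3LYP-D3(BJ)/def2-SVP in the gas phase that comes to 26.8 kcal/mol.

What does the step to free energy bring? As for the shift, going from electronic energy to free energy (harmonic, 1 atm) at B3LYP-D3(BJ)/def2-SVP in the gas phase raises the barrier, counted from the separated molecules, by 10.5 kcal/mol. The saddle point then stands at a barrier in free energy (harmonic, 1 atm) above the separated molecules at ωB97M-V/def2-TZVP//B3LYP-D3(BJ)/def2-SVP in the gas phase that comes to 37.4 kcal/mol.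

How are the low vibrational modes to be handled? Treated in the other way, they lead to a barrier in free energy (low modes after Grimme, 1 atm) above the separated molecules at ωB97M-V/def2-TZVP//B3LYP-D3(BJ)/def2-SVP in the gas phase that comes to 38.9 kcal/mol.

Which standard state is meant? The standard state of a free energy for dissolved species refers each of them to a fixed molar concentration and not to a fixed gas pressure. In the harmonic treatment this gives a barrier in free energy (harmonic, 1 M) above the separated molecules at ωB97M-V/def2-TZVP//B3LYP-D3(BJ)/def2-SVP in the gas phase that comes to 35.5 kcal/mol. For the other treatment of the low modes the result is a barrier in free energy (low modes after Grimme, 1 M) above the separated molecules at ωB97M-V/def2-TZVP//B3LYP-D3(BJ)/def2-SVP in the gas phase that comes to 37.0 kcal/mol.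

What do other levels of theory make of the same geometries? Side by side, on the geometries optimised at B3LYP-D3(BJ)/def2-SVP, the saddle point's and those of the minima on both sides, the barrier in electronic energy above the separated molecules in the gas phase comes to 14.0 kcal/mol at B3LYP-D3(BJ)/def2-SVP, 27.5 kcal/mol at M06-2X/6-31G(d), 26.0 kcal/mol at ωB97X-D/def2-TZVP and 26.9 kcal/mol at ωB97M-V/def2-TZVP. For one of them, set against B3LYP-D3(BJ)/def2-SVP, M06-2X/6-31G(d)//B3LYP-D3(BJ)/def2-SVP raises the barrier, counted from the separated molecules, by 13.4 kcal/mol, both in electronic energy in the gas phase. For another, set against B3LYP-D3(BJ)/def2-SVP, ωB97X-D/def2-TZVP//B3LYP-D3(BJ)/def2-SVP raises the barrier, counted from the separated molecules, by 12.0 kcal/mol, both in electronic energy in the gas phase.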